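The ring of atoms in which the bonds change belongs to this reaction: `c1coc([C:8]([S:1][CH2:2][CH:6]=[CH2:4])=[CH2:5])c1>>c1coc([C:8](=[S:1])[CH2:5][CH2:4][CH:6]=[CH2:2])c1`.

Which atoms make up that ring? Start from the sulfur atom, S1, which has two carbon neighbours in the reactant. One neighbour is C8, which bears the furan ring and is joined by a double bond to a terminal methylene, C5. The other neighbour is C2, a methylene joined to C6, and C6 is joined by a double bond to a second terminal methylene, C4. Read along the chain, the atoms run C5, C8, S1, C2, C6, C4. At the saddle point these reacting atoms form a ring of six atoms, and its shape is a chair.

Which bond forms? The two ends of the chain meet: C5-C4 forms. Each of these two carbons carries a double bond in the reactant.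

Which bond breaks? S1-C2 breaks, so the sulfur atom parts from the three-carbon unit that it holds in the reactant.

What becomes of the double bonds? C8-S1 rises to a double bond and C5-C8 drops to a single bond. At the other end of the ring atoms, C2-C6 rises to a double bond and C6-C4 drops to a single bond.

What stands at the end of the reaction? In the product, C8 is joined to the sulfur atom by a double bond and still bears the furan ring, whose own bonds stand outside the list of changes. From C8 a chain now runs through C5 and C4 to C6, and it ends in C2, the new terminal methylene. The sulfur atom has become a terminal atom, bonded to C8 alone.

How high is the pass between these two structures?

Each number in a solvent rests on single points at the gas-phase geometries, in electronic energy at B3LYP-D3(BJ)/def2-SVP, and is set against the gas phase; the barrier is counted from the minimum at the reactant end of the path; up to 0.5 kcal/mol counts as about the same.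

For this step the calculation finds a barrier of 16.4 kcal/mol in the gas phase.

With the conductor-like model, acetonitrile lowers the barrier by 0.3 kcal/mol; toluene lowers it by 0.1 kcal/mol: both count as about the same as in the gas phase.

With SMD, acetonitrile lowers the barrier by 0.8 kcal/mol; toluene lowers it by 0.8 kcal/mol.

Between the conductor-like model and SMD the barrier differs most for toluene: by 0.7 kcal/mol, SMD's being the lower.

By charge is meant the IAO charge.

The labelled atoms are, as drawn, S1, C2, C6, C4, C5 and C8, and at them C5-C4 forms, S1-C2 breaks, C8-S1 and C2-C6 rise to double bonds, and C5-C8 and C6-C4 drop to single bonds.

At the transition state the labelled atoms bear 0.17 e less charge, signs aside, than at the reactant end of the path.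

Take 100 steps computed alike whose labelled atoms bear over 0.10 e less charge, signs aside, at the transition state: acetonitrile in the conductor-like model lowers the barrier in 31 of them, leaves it about the same in 35 and raises it in 34; this step is among the 35 with about the same barrier; in SMD acetonitrile lowers this step's barrier.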